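`c1ccc([C:3]#[N+:5][S-:9])cc1.CC(=O)OCC[C:7]#[CH:8]`

Student: I have a nitrile sulfide carrying a phenyl group and an alkyne carrying an ester chain; what happens between them, and how high is the barrier?

Tutor: Let us begin with the bonds that have to be made, C3-C8 and S9-C7, and read them off the reaction as drawn: `c1ccc([C:3]#[N+:5][S-:9])cc1.CC(=O)OCC[C:7]#[CH:8]>>CC(=O)OCC[c:7]1[s:9][n:5][c:3](-c2ccccc2)[cH:8]1`. Take the left side atom by atom. C3 carries the phenyl ring and is joined by a triple bond to N5, and N5 is joined to S9. The formal charges sit on this chain: plus on N5, minus on S9. In the alkyne, C8 is the end carbon and carries the hydrogen, while C7 carries the two-carbon chain that ends in the ester group.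

Now the right side. C3 stands bonded to C8 and S9 to C7, with N5 between C3 and S9. The product holds a five-membered ring with sulfur and nitrogen as neighbours. In that ring the phenyl group stands on C3 and the ester chain on C7. C3-N5 and C8-C7, both triple bonds on the left, are ring bonds on the right.

As drawn, from left to right, this step is a 1,3-dipolar cycloaddition of a nitrile sulfide to an alkyne.

Two things must be fixed before numbers come in. What follows is electronic energy at B3LYP-D3(BJ)/def2-SVP in the gas phase, with each barrier counted from the complex of the two partners, wherever nothing else is named. By bond order is meant the Wiberg bond order in the IAO basis, by charge the IAO charge.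

What is open now is where the transition state lies, how far the bond changes have come there, and how high the barrier is. Where does the transition state lie? The transition state is reached at 22% of the stretch of the path in which the bonds change. Look at C3-C8 and S9-C7 at that point: at 22% of the stretch of the path in which the bonds change, the electronic energy at B3LYP-D3(BJ)/def2-SVP in the gas phase is 16.7 kcal/mol above the complex of the two partners, with C3-C8 at 2.18 Å (bond order 0.28), S9-C7 at 2.82 Å (0.22).

How far have the bond changes come there? Judged by how far the bond changes have come at the transition state, 21% on average (under 40% early, over 60% late), the transition state is early; the per cent of the stretch says where it lies on the way, which is another measure.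

How high is the barrier? The calculation gives a barrier that comes to 16.7 kcal/mol above the complex of the two partners, in electronic energy at B3LYP-D3(BJ)/def2-SVP in the gas phase, and beside it stands a barrier that comes to 19.0 kcal/mol above the complex of the two partners, in electronic energy at ωB97M-V/def2-TZVP//B3LYP-D3(BJ)/def2-SVP in the gas phase.

Take C3-C8 and S9-C7 once more: at 98% of the stretch of the path in which the bonds change, the electronic energy at B3LYP-D3(BJ)/def2-SVP in the gas phase is 58.1 kcal/mol below the complex of the two partners, with C3-C8 at 1.46 Å (bond order 1.18), S9-C7 at 1.91 Å (1.07).

At 98% of that stretch the path is not yet at its end: the energy there lies 12.0 kcal/mol above the minimum at the product end of the path. The calculation finds a reaction energy that comes to -70.1 kcal/mol between the minima at the two ends of the path, in electronic energy at B3LYP-D3(BJ)/def2-SVP in the gas phase. On the same geometries the more reliable ωB97M-V/def2-TZVP gives this step a reaction energy of -78.9 kcal/mol.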